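Start with the groups around the reacting atoms in this drawing: `C[C@H](c1c(F)c(F)c(F)c(F)c1F)[CH:7]=[O+:4][BH3-:8]>>C[C@H](c1c(F)c(F)c(F)c(F)c1F)[CH2:7][O:4][BH2:8]`. What sits on boron? B8 carries H8 and two further hydrogens, and it is bound to O4. O4 bears a formal positive charge and B8 the formal negative one. What sits on the carbon? C7 carries one hydrogen, is double-bonded to O4 and stands next to a carbon bearing a methyl group and a pentafluorophenyl ring.

Which bonds must change, then? H8-C7 forms, B8-H8 breaks, and C7-O4 drops to a single bond.

The step drawn here, read from left to right, is a hydride shift from boron to carbon in the Lewis adduct of a borane and a carbonyl compound.

A word on terms before you go on: by bond order is meant the Wiberg bond order in the IAO basis, by charge the IAO charge, at B3LYP-D3(BJ)/def2-SVP.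

Now think as a forecaster did from the structures alone. The forecaster reasoned that the positive oxygen would make C7 strongly electrophilic and that H8 would be hydridic. It reasoned that the pentafluorophenyl ring would drain density from C7. The forecaster expected a strongly exothermic step and an early transition state. The forecaster reasoned that a four-center shift would still cost something, but it thought that relief of the charge separation would ease the barrier. The forecaster pictured B8-H8 as stretched and H8-C7 as still long at the saddle point. The forecaster judged B8-H8 to be the weaker and softer bond. It expected that bond to be further along than H8-C7 in bond order.

So what does the saddle point look like? The optimised structure has H8-C7 at 2.07 Å and B8-H8 at 1.24 Å at the transition state. Hold those against the ends of the path, with B8-H8 measuring 1.22 Å at the reactant end of the path and H8-C7 measuring 1.10 Å at the product end of the path. For the forming bond, the blind forecast of 1.50 Å for H8-C7 at the transition state was 0.57 Å too short. The forecast of 1.33 Å for B8-H8 was 0.09 Å too long, which counts as a hit.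

How far has each bond come? H8-C7 has covered 7% of the way to its product bond order, and B8-H8 has covered 11% of the way to its product bond order. In bond orders, the saddle point has a bond order of 0.87 for B8-H8 and a bond order of 0.07 for H8-C7. Around the oxygen you find a bond order of 1.54 for C7-O4 and a bond order of 0.54 for B8-O4. The blind forecast that B8-H8 would be further along than H8-C7 at the transition state does not hold: B8-H8 and H8-C7 are about equally far along at the transition state. The two forming and breaking bonds have made 9% of their change in bond order on average at the transition state.

Where does that put the saddle point between reactant and product? This is an early transition state, and the path has a single stage.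

How high is the climb? Fix the terms for the energies: what follows is electronic energy at B3LYP-D3(BJ)/def2-TZVP on geometries from B3LYP-D3(BJ)/def2-SVP in the gas phase wherever nothing else is named, with each barrier counted from the reactant at its lowest located minimum. The calculation gives a 14.4 kcal/mol barrier in electronic energy above the reactant at its lowest located minimum at B3LYP-D3(BJ)/def2-TZVP//B3LYP-D3(BJ)/def2-SVP in the gas phase. The blind forecast of 8.0 kcal/mol for the barrier in electronic energy above the reactant at its lowest located minimum at B3LYP-D3(BJ)/def2-TZVP//B3LYP-D3(BJ)/def2-SVP in the gas phase was 6.4 kcal/mol too low.

And where does the step end? It ends at a reaction energy of -39.8 kcal/mol in electronic energy between the separate, relaxed molecules of the two sides at B3LYP-D3(BJ)/def2-TZVP//B3LYP-D3(BJ)/def2-SVP in the gas phase.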